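I start at the reactant end of the path, with the structures. The step as drawn is `C/[C:3]([CH3:9])=[C:7](\c1cc(F)cc(F)c1)[CH:6]=[O:2]>>C[C:3](=[CH2:9])/[C:7](c1cc(F)cc(F)c1)=[CH:6]\[OH:2]`.

I take the left side atom by atom. C3 carries two methyl groups, and C9 is one of them. H9 is one of the three hydrogens on C9. C3 is double-bonded to C7. C7 carries the ring with its two fluorines, and it carries C6. C6 is the carbonyl carbon, with its own hydrogen, double-bonded to O2. O2 has no hydrogen here.

Now the right side. The former H9 is bonded to O2. C9 is a methylene end with two hydrogens. The other methyl group on C3 is unchanged, and C6 keeps its hydrogen. The ring on C7 is unchanged too.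

As drawn, from left to right, this step is a [1,5] sigmatropic shift of hydrogen from a methyl group, cis to the carbonyl group, to the oxygen of an enone or enal, giving a dienol.

I commit to the list of bonds. H9-O2 forms. H9-C9 breaks. C9-C3 rises to a double bond. C3-C7 drops to a single bond. C7-C6 rises to a double bond. C6-O2 drops to a single bond. The labels run as one chain: C9, C3, C7, C6, O2.

I fix my terms now. The bond orders are of Wiberg's kind, in the IAO basis. Energies are given in electronic energy at B3LYP-D3(BJ)/def2-SVP in the gas phase, unless something else is named, and a barrier is counted from the minimum at the reactant end of the path.

I follow the path from here. The path runs in one stage.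

Where does the transition state lie? The transition state comes at 44% of the stretch of the path in which the bonds change.

How high is the climb to it? The calculation gives a 25.2 kcal/mol barrier above the minimum at the reactant end of the path, in electronic energy at B3LYP-D3(BJ)/def2-SVP in the gas phase. Beside it stands a 28.5 kcal/mol barrier above the minimum at the reactant end of the path, in electronic energy at ωB97M-V/def2-TZVP//B3LYP-D3(BJ)/def2-SVP in the gas phase.

I look at the two bonds to H9, H9-O2 and H9-C9. At 44% of the stretch of the path in which the bonds change the electronic energy at B3LYP-D3(BJ)/def2-SVP in the gas phase is 25.2 kcal/mol above the minimum at the reactant end of the path, with H9-O2 at 1.25 Å (bond order 0.41), H9-C9 at 1.38 Å (0.43).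

How far has the change in bond order come at the transition state? The two forming and breaking bonds have made 53% of their change in bond order at the transition state, on average: by that measure (under 40% early, over 60% late) it is central; where it lies on the way, in per cent of the stretch, is another measure.

Then I turn to H9-O2 and H9-C9 again. At 94% of the stretch of the path in which the bonds change the electronic energy at B3LYP-D3(BJ)/def2-SVP in the gas phase is 12.5 kcal/mol above the minimum at the reactant end of the path, with H9-O2 at 0.98 Å (bond order 0.76), H9-C9 at 1.88 Å (0.07).

From the point at 94% of that stretch the energy has 4.9 kcal/mol yet to fall to the minimum at the product end of the path. The step carries a 7.6 kcal/mol reaction energy between the minima at the two ends of the path, in electronic energy at B3LYP-D3(BJ)/def2-SVP in the gas phase.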